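Look at the reactant `N#Cc1ccc([C@@H:6]([O:3][CH:5]=[CH2:9])[CH:2]=[CH2:1])cc1` and read off what sits where. C6 carries three things: the ring with the cyano group at its far end, the ether oxygen O3, and the vinyl group made of C2 and C1. O3 is bonded on its other side to C5, and C5 is doubly bonded to the methylene end C9. Now look at the product `N#Cc1ccc(/[CH:6]=[CH:2]\[CH2:1][CH2:9][CH:5]=[O:3])cc1`. What must happen? C9-C1 forms and O3-C6 breaks. C5-O3 rises to a double bond, and so does C6-C2. C9-C5 drops to a single bond, and C2-C1 does too. At the transition state the reacting atoms form a ring of six atoms, a chair.

What would you say about the climb with nothing but these drawings? The forecaster reasoned that C6 would be stabilised twice over as its bond to oxygen gives way, by the ring and by the vinyl group. It thought the cyano group would blunt that help slightly, being remote. The forecaster judged that the two unsubstituted ends which join would pay no extra price. A barrier somewhat under that of the unsubstituted parent ether was therefore expected. For the reaction energy, the forecaster argued that the new carbonyl group and the new alkene next to the ring should make the step release more energy than the parent. It expected the cis alkene to cost a little of that.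

Before any value, fix the convention: barriers are counted from the reactant at its lowest located minimum; unless something else is named they are given in electronic energy, in the gas phase, at ωB97M-V/def2-TZVP//B3LYP-D3(BJ)/def2-SVP. How high is the saddle point, then? For this chair the calculation finds a barrier of 32.0 kcal/mol in electronic energy above the reactant at its lowest located minimum at ωB97M-V/def2-TZVP//B3LYP-D3(BJ)/def2-SVP in the gas phase. On the height of the climb: the blind forecast of 27.0 kcal/mol for the barrier in electronic energy above the reactant at its lowest located minimum at ωB97M-V/def2-TZVP//B3LYP-D3(BJ)/def2-SVP in the gas phase lies 5.0 kcal/mol under the calculated value. The blind forecast of -20.0 kcal/mol for the reaction energy in electronic energy between the separate, relaxed molecules of the two sides at ωB97M-V/def2-TZVP//B3LYP-D3(BJ)/def2-SVP in the gas phase lies 2.0 kcal/mol under the calculated value and counts as a hit.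

From where else can you count? Starting at the end of the path itself, you meet a barrier of 28.7 kcal/mol in electronic energy above the minimum at the reactant end of the path at ωB97M-V/def2-TZVP//B3LYP-D3(BJ)/def2-SVP in the gas phase.

Next, which level? With the geometries untouched, keeping the structures of the saddle point and of the minima on both sides as B3LYP-D3(BJ)/def2-SVP gave them, the barrier in electronic energy above the reactant at its lowest located minimum in the gas phase is 25.6 kcal/mol at B3LYP-D3(BJ)/def2-SVP, 28.7 kcal/mol at PBE0-D3(BJ)/def2-SVP, 31.0 kcal/mol at ωB97X-D/6-311+G(d,p) and 32.0 kcal/mol at ωB97M-V/def2-TZVP. Against the geometry's own level, going from B3LYP-D3(BJ)/def2-SVP to PBE0-D3(BJ)/def2-SVP//B3LYP-D3(BJ)/def2-SVP, in electronic energy in the gas phase, raises the barrier, counted from the reactant at its lowest located minimum, by 3.1 kcal/mol. Likewise, going from B3LYP-D3(BJ)/def2-SVP to ωB97X-D/6-311+G(d,p)//B3LYP-D3(BJ)/def2-SVP, in electronic energy in the gas phase, raises the barrier, counted from the reactant at its lowest located minimum, by 5.4 kcal/mol.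

And the medium? For acetonitrile, going from the gas phase to the SMD (solvation model based on density) continuum model of acetonitrile at B3LYP-D3(BJ)/def2-SVP, in electronic energy, moves the barrier, counted from the reactant at its lowest located minimum, by 0.6 kcal/mol, which counts as about the same. For toluene, going from the gas phase to the SMD (solvation model based on density) continuum model of toluene at B3LYP-D3(BJ)/def2-SVP, in electronic energy, moves the barrier, counted from the reactant at its lowest located minimum, by 1.0 kcal/mol, which counts as about the same.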